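Read from the structures, `CC(C)(C)[C:3]1=[CH:5][C:4](=O)[C:8]1(C)C>>CC(C)(C)[C:3]([CH:5]=[C:4]=O)=[C:8](C)C` demands that C4-C8 break. C4-C5 rises to a double bond, C3-C8 rises to a double bond, and C5-C3 drops to a single bond. The step drawn here, read from left to right, is an electrocyclic ring opening of a cyclobutenone to a vinylketene. The reactant contains a four-membered ring. In that ring, C4 carries the carbonyl oxygen, C5 a single hydrogen, C3 a tert-butyl group and C8 two methyl groups.

Several matters stay open at this stage. How far does C4-C8 stretch on the way to the saddle point, and how far have the neighbouring ring bonds changed there? Does charge shift between C4 and C8 as they part? How high is the climb, and where does the step end?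

The optimised structures have C4-C8 measuring 1.57 Å at the reactant end of the path and C4-C8 measuring 2.12 Å at the transition state. By bond order is meant the Wiberg bond order in the IAO basis, by charge the IAO charge, at B3LYP-D3(BJ)/def2-SVP. The breaking bond shows a C4-C8 bond order of 0.38 at the transition state, and C4-C8 has made 60% of its change in bond order. The ring's other bonds show a C4-C5 bond order of 1.38, a C3-C8 bond order of 1.32 and a C5-C3 bond order of 1.34. This is a late transition state, and the path has a single stage.

Now the two ends of the breaking bond. The path opens with C4 with a charge of 0.37 e at the reactant end of the path and C8 with a charge of -0.01 e. It passes through C4 with a charge of 0.39 e at the transition state and C8 with a charge of -0.04 e.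

Turning to the energies, unless the sentence names something else, read every energy as electronic energy at ωB97M-V/def2-TZVP on geometries from B3LYP-D3(BJ)/def2-SVP in the gas phase and every barrier as measured from the minimum at the reactant end of the path. In the calculation, the barrier in electronic energy above the minimum at the reactant end of the path in the gas phase, always with the saddle point and the minima on both sides as optimised at B3LYP-D3(BJ)/def2-SVP, comes to 30.0 kcal/mol at B3LYP-D3(BJ)/def2-SVP, 28.7 kcal/mol at B3LYP-D3(BJ)/def2-TZVP, 33.0 kcal/mol at M06-2X/6-311+G(d,p), 34.9 kcal/mol at ωB97X-D/6-311+G(d,p) and 33.5 kcal/mol at ωB97M-V/def2-TZVP. What of a surrounding medium? For one case of the continuum treatment, at B3LYP-D3(BJ)/def2-SVP, in electronic energy, the SMD (solvation model based on density) continuum model of toluene in place of the gas phase raises the barrier, counted from the reactant at its lowest located minimum, by 1.3 kcal/mol. For a second case, at B3LYP-D3(BJ)/def2-SVP, in electronic energy, the SMD (solvation model based on density) continuum model of acetonitrile in place of the gas phase raises the barrier, counted from the reactant at its lowest located minimum, by 2.2 kcal/mol.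

Where, then, does the step end? The calculation arrives at a reaction energy of 10.0 kcal/mol between the minima at the two ends of the path, in electronic energy at ωB97M-V/def2-TZVP//B3LYP-D3(BJ)/def2-SVP in the gas phase.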